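What did the forecaster have in hand? Only the drawn structures, the bonds that change, the method and the questions. It had no geometry and no energy. The reaction is `CC(C)=[CH:2][NH:6]C.O=[C:5]=[O:7]>>CC(C)=[CH:2][O:7][C:5](=O)[NH:6]C`, and partner A is `O=[C:5]=[O:7]`, which bears C5 and O7, and partner B is `C[NH:6][CH:2]=C(C)C`, which bears C2 and N6. Read off the drawing, C5-N6 forms, C2-O7 forms and N6-C2 breaks. No hydrogen changes place. The four atoms C2, N6, C5 and O7 must therefore close a ring on the way.

From that, the forecaster reasoned toward a barrier. It reasoned that a ring of four heavy atoms with no proton to move should cost a great deal of energy. The forecaster thought the nitrogen a good donor, so that C5-N6 should form readily. The forecaster argued that N6-C2 would carry some double-bond character and would be sturdy. It reasoned that the two methyl groups would push electron density toward C2, so that C2 would be reluctant to accept O7. The forecaster judged the oxygen atoms of partner A to be poor nucleophiles, so that C2-O7 should still be long at the saddle point. With one side partly made and the other partly cleaved, the geometry was expected to lie midway between the two ends of the path.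

What has to be known first is whether the saddle point really is such a ring, and how long its sides are. The optimised structure has the reacting atoms in a ring of four atoms and a single imaginary frequency of 652i cm-1. The side that joins the two molecules through nitrogen comes out as C5-N6 measuring 1.50 Å at the transition state, against C5-N6 measuring 1.36 Å at the product end of the path. On that distance, the blind forecast of 1.60 Å for C5-N6 at the transition state was 0.10 Å too long, which counts as a hit.

Next, the contact of oxygen with the alkene carbon. Here the structure shows C2-O7 measuring 1.80 Å, to be set beside C2-O7 measuring 1.38 Å at the product end of the path. The blind forecast of 1.95 Å for C2-O7 at the transition state was 0.15 Å too long, which counts as a hit.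

And the bond that has to go? The calculation finds N6-C2 measuring 1.40 Å at the reactant end of the path and N6-C2 measuring 1.85 Å at the transition state.

Lengths alone do not say how much bonding is left, so a second measure is needed; by bond order is meant the Wiberg bond order in the IAO basis, by charge the IAO charge, at B3LYP-D3(BJ)/def2-SVP. On that measure the ring contains C5-N6 with a bond order of 0.83 at the transition state, C2-O7 with a bond order of 0.49 and N6-C2 with a bond order of 0.52. The carbon-oxygen bond inside partner A that is part of the ring appears as C5-O7 with a bond order of 1.30. How far has each bond travelled? C5-N6 has made 70% of its change in bond order; C2-O7 has made 49% of its change in bond order. For the breaking bond, N6-C2 has made 54% of its change in bond order, and on average the three forming and breaking bonds stand at 58% of their change in bond order. Where the saddle point lies on the path is then the question: the blind forecast that the transition state would be central holds: the saddle point is central.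

Which motion carries the system over the top? Of the stretching of the three forming and breaking bonds in the imaginary mode, C2-O7 makes up 52%, and of the stretching of the three forming and breaking bonds in the imaginary mode, N6-C2 makes up 43%. As for the sequence, along the path C5-N6 changes before C2-O7, and the path has a single stage.

Now the cost, which first needs a convention: barriers are counted from the separated molecules; unless something else is named they are given in electronic energy, in the gas phase, at ωB97M-V/def2-TZVP//B3LYP-D3(BJ)/def2-SVP. What does it take to bring each molecule into the ring's shape? Bending comes to 46.7 kcal/mol of electronic energy to distort partner A into its transition-state shape at B3LYP-D3(BJ)/def2-SVP in the gas phase. The other molecule needs 59.5 kcal/mol of electronic energy to distort partner B into its transition-state shape at B3LYP-D3(BJ)/def2-SVP in the gas phase. What the two give back on meeting is an electronic interaction energy of -44.2 kcal/mol between the two distorted partners at the transition state at B3LYP-D3(BJ)/def2-SVP in the gas phase. The 46.7 kcal/mol of electronic energy to distort partner A, the 59.5 kcal/mol of electronic energy to distort partner B and the electronic interaction energy of -44.2 kcal/mol between them add up to the barrier of 62.0 kcal/mol in electronic energy above the separated molecules at B3LYP-D3(BJ)/def2-SVP in the gas phase.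

Does the height depend on the functional? A second one returns a 65.7 kcal/mol barrier in electronic energy above the separated molecules at M06-2X/def2-TZVP//B3LYP-D3(BJ)/def2-SVP in the gas phase. The reference method yields a 64.1 kcal/mol barrier in electronic energy above the separated molecules at ωB97M-V/def2-TZVP//B3LYP-D3(BJ)/def2-SVP in the gas phase. Regarding this height, the blind forecast of 44.0 kcal/mol for the barrier in electronic energy above the separated molecules at ωB97M-V/def2-TZVP//B3LYP-D3(BJ)/def2-SVP in the gas phase was 20.1 kcal/mol too low.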